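`O[CH:8]=[O:1].C[CH:2]([OH:9])[CH:6](C)C`

With a hydroxyl group on C8, and with a hydroxyl group and a methyl group on C2, the step as drawn is `O[CH:8]=[O:1].C[CH:2]([OH:9])[CH:6](C)C>>C[CH:2]=[O:9].C[CH:6](C)[CH:8](O)[OH:1]`. What changes in this step is this: a carbon-carbon bond forms, a hydrogen-oxygen bond forms, a carbon-carbon bond breaks, a hydrogen-oxygen bond breaks, a carbon-oxygen single bond becomes a double bond and a carbon-oxygen double bond becomes a single bond; the class of this step holds steps that start from two molecules, taken from a public data set and computed anew, that share one pattern of such changes with it. Membership goes by the changing bonds and by which of them share an atom, not by what else the molecules bear; the largest member has 10 non-hydrogen atoms.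

One molecule is formic acid, `[O:1]=[CH:8]O`, in which C8 bears one hydrogen, the hydroxyl group and the doubly bonded O1. Its partner is a secondary alcohol, `C[CH:6](C)[CH:2](C)[OH:9]`. In the alcohol, C2 bears one hydrogen, a methyl group and the hydroxyl oxygen O9, which holds H9. C2 is also bonded to C6, and C6 bears one hydrogen and two methyl groups, which makes C6 the central carbon of an isopropyl group. The C6-C2 bond breaks and the new C8-C6 bond forms. The H9-O9 bond breaks and the new O1-H9 bond forms. C2-O9 rises to a double bond, and C8-O1 drops to a single bond. At the saddle point the reacting atoms form a ring of six atoms: C8, C6, C2, O9, H9 and O1. The products are acetaldehyde, `C[CH:2]=[O:9]`, with C2 now an aldehyde carbon, and a geminal diol, `C[CH:6](C)[CH:8](O)[OH:1]`, in which C8 now bears the isopropyl group, one hydrogen and two hydroxyl groups.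

In this class two molecules meet at the saddle point; level, geometries and harmonic frequencies: B3LYP-D3(BJ)/def2-SVP; ideal gases, 298.15 K, 1 atm each; barriers count from the separated molecules. A Gibbs free energy of activation adds to the electronic barrier the changes in zero-point energy, thermal enthalpy and, times minus the temperature, entropy. This step's barrier goes from 66.2 kcal/mol in electronic energy to 76.2 kcal/mol in free energy: by +10.0 kcal/mol. By itself the entropy term is +12.6 kcal/mol: two molecules that moved freely are one unit at the saddle point, and that motion is now vibration. In the 109 steps counted for this class the median correction is +10.8 kcal/mol, four in five from +9.4 kcal/mol to +12.7 kcal/mol; this step's correction lies inside that range. On a further step of the class add 10.8 kcal/mol to the electronic barrier and keep a margin of 1.9 kcal/mol: that held in at least four of five counted steps. Applied here the rule yields 77.0 kcal/mol, the calculation 76.2 kcal/mol; that leaves 0.8 kcal/mol, which is inside the margin. On the same geometries the more reliable ωB97M-V/def2-TZVP gives this step an electronic barrier of 77.2 kcal/mol.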